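The forecaster could see structures and nothing computed: two molecules, the bonds that change between them, the level and the medium. It could see no energy, no length and no bond order from the calculation. The step as drawn is `CC[C:6]#[N+:2][CH2-:9].COC(=O)C[C:7]#[CH:1]>>CC[C:6]1=[N:2][CH2:9][CH:1]=[C:7]1CC(=O)OC`. The step drawn here, read from left to right, is a 1,3-dipolar cycloaddition of a nitrile ylide to an alkyne. Partner A is `[CH2-:9][N+:2]#[C:6]CC`, which bears N2, C6 and C9, and partner B is `[CH:1]#[C:7]CC(=O)OC`, which bears C1 and C7.

The drawing alone settles several things. N2 stands between C6, which bears the ethyl group, and C9, a methylene end with the formal negative charge. C7 bears the methylene that carries the ester group, and C1 is the terminal carbon of the triple bond. The new bonds are C6-C7 and C9-C1, so a ring closes. The product holds a five-membered ring with one nitrogen. C7-C1 and C6-N2 are drawn triple on the left and double on the right.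

The forecaster thought of partner A as a reactive dipole with a high-lying occupied orbital, which it took, probably mistakenly, to be largest on C9 rather than on the nitrile carbon, C6. It reasoned that the ester group would reach the triple bond only inductively across its methylene, and that the empty orbital of partner B would be largest on C1. The forecaster concluded that C9 and C1 should be the matched ends. It expected a clearly asynchronous geometry, with C9-C1 the shorter forming bond and C6-C7 the longer one. The forecaster argued that a reactive dipole and a strongly exothermic ring closure should place the transition state early. Both forming bonds should then still be long. The forecaster reasoned that a low electronic barrier would carry the full entropic cost of bringing two molecules together. It concluded that the free-energy barrier would combine the two.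

The calculation starts from the shape of the path. The path has a single stage. The optimised saddle point has C6-C7 measuring 2.50 Å at the transition state. The forecast of 2.55 Å for C6-C7 proved 0.05 Å too long, which counts as a hit. Across the ring, the other forming bond shows C9-C1 measuring 2.44 Å. The forecast of 2.20 Å for C9-C1 proved 0.24 Å too short. The finished ring has C6-C7 measuring 1.49 Å at the product end of the path and C9-C1 measuring 1.50 Å.

The next question is how far the bonding has moved at the saddle point. Here the bond orders are of Wiberg's kind, in the IAO basis, at B3LYP-D3(BJ)/def2-SVP. The new bonds stand at a bond order of 0.20 for C6-C7 at the transition state and a bond order of 0.22 for C9-C1. Of the bonds already present, the computed structure has a bond order of 2.64 for C7-C1 and a bond order of 1.46 for C9-N2. C6-C7 stands at 19% of its change in bond order, and C9-C1 stands at 21% of its change in bond order. C9-C1 and C6-C7 are about equally far along at the transition state. The two forming bonds have made 20% of their change in bond order on average at the transition state. The blind forecast that the transition state would be early holds: the transition state is early.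

The frontier orbitals of the two partners come next. The gap from the HOMO of partner A to the LUMO of partner B at B3LYP-D3(BJ)/def2-SVP, 5.3 eV, is smaller than the gap from the HOMO of partner B to the LUMO of partner A at B3LYP-D3(BJ)/def2-SVP, 7.2 eV.

Energies remain, and their convention needs stating. The setting, unless another is named: free energy (harmonic, 1 M), ωB97M-V/def2-TZVP//B3LYP-D3(BJ)/def2-SVP, the gas phase, with a barrier measured from the separated molecules. The first cost on the way to the saddle point is the distortion of each partner. The electronic distortion energy of partner A at B3LYP-D3(BJ)/def2-SVP in the gas phase, 9.5 kcal/mol, is larger than that of partner B, 7.6 kcal/mol. The 9.5 kcal/mol of electronic energy to distort partner A, the 7.6 kcal/mol of electronic energy to distort partner B and the electronic interaction energy of -14.6 kcal/mol between them add up to the barrier of 2.5 kcal/mol in electronic energy above the separated molecules at B3LYP-D3(BJ)/def2-SVP in the gas phase. For the continuum models, going from the gas phase to the SMD (solvation model based on density) continuum model of toluene at B3LYP-D3(BJ)/def2-SVP, in electronic energy, raises the barrier, counted from the separated molecules, by 2.2 kcal/mol. Likewise, going from the gas phase to the SMD (solvation model based on density) continuum model of acetonitrile at B3LYP-D3(BJ)/def2-SVP, in electronic energy, raises the barrier, counted from the separated molecules, by 3.6 kcal/mol. The whole step comes with a -80.8 kcal/mol reaction energy at ωB97M-V/def2-TZVP//B3LYP-D3(BJ)/def2-SVP in the gas phase, in free energy (harmonic, 1 M), between the separate, relaxed molecules of the two sides.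

That leaves the height of the free-energy barrier. Keeping the structures of the saddle point and of the minima on both sides as B3LYP-D3(BJ)/def2-SVP gave them, the barrier in free energy (harmonic, 1 M) above the separated molecules in the gas phase is 13.9 kcal/mol at B3LYP-D3(BJ)/def2-SVP, 16.2 kcal/mol at B3LYP-D3(BJ)/def2-TZVP, 14.8 kcal/mol at M06-2X/6-31G(d), 13.1 kcal/mol at PBE0-D3(BJ)/def2-SVP and 16.8 kcal/mol at ωB97M-V/def2-TZVP. The blind forecast of 21.0 kcal/mol for the barrier in free energy (harmonic, 1 M) above the separated molecules at ωB97M-V/def2-TZVP//B3LYP-D3(BJ)/def2-SVP in the gas phase proved 4.2 kcal/mol too high.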